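`C/[C:7](CC#N)=[S+:4]\[O-:8].C[C:9]#[C:1]Br>>C[C@@:7]1(CC#N)[S:4][O:8][C:1](Br)=[C:9]1C`

`CC(C)/[C:7](C)=[S+:4]/[O-:8].C[C:9]#[C:1]Br>>CC(C)[C@@:7]1(C)[S:4][O:8][C:1](Br)=[C:9]1C`

Each of the two reactions drawn here, read from left to right, is a 1,3-dipolar cycloaddition of a sulfine (a thiocarbonyl oxide) to an alkyne.

The alkyne is the same in both reactions: a C9-C1 triple bond carrying bromine on C1 and a methyl group on C9. The sulfine core is also shared: C7 is double-bonded to S4, which bears a formal positive charge, and S4 is bonded to O8, which bears a formal negative charge; a methyl group sits on C7 in each. In the cyanomethyl member and in the isopropyl member alike, two bonds form: C7-C9 and O8-C1. No bond breaks as drawn. C7-S4 drops to a single bond, and C9-C1 becomes a double bond. The one group that is changed sits directly on C7, a reacting atom that gains a bond: in the cyanomethyl member it is a methylene carbon carrying a cyano group, in the isopropyl member a carbon carrying two methyl groups and one hydrogen. Each product is a neutral five-membered ring of C7, S4, O8, C1 and C9. Bromine stays on C1, now bonded to O8, and the methyl group stays on C9. C7 carries S4, C9, the methyl group and the changed group.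

The barriers are given in electronic energy, in the gas phase; both members' barriers are counted from the separated molecules; no structure is optimised anew for either level: the geometries are those of B3LYP-D3(BJ)/def2-SVP; gaps of 1.0 kcal/mol or less are left uncalled. At B3LYP-D3(BJ)/def2-SVP the barrier is 17.5 kcal/mol for the cyanomethyl member and 17.6 kcal/mol for the isopropyl member, a gap of 0.1 kcal/mol: too close to call. At B3LYP-D3(BJ)/def2-TZVP the calculation gives 24.1 kcal/mol for the cyanomethyl member and 25.2 kcal/mol for the isopropyl member, a gap of 1.1 kcal/mol with the cyanomethyl member as the lower. From B3LYP-D3(BJ)/def2-SVP to B3LYP-D3(BJ)/def2-TZVP the cyanomethyl member's barrier moves by +6.6 kcal/mol and the isopropyl member's by +7.6 kcal/mol; with its sign, as the isopropyl member's barrier less the cyanomethyl member's, the gap reads +0.1 kcal/mol and then +1.1 kcal/mol: a move of 1.0 kcal/mol. Across 562 counted pairs of 457 reactions in this class, a gap moves by 0.6 kcal/mol in the median where a barrier moves by 8.1 kcal/mol (sizes alone), and by 1.0 kcal/mol or less in eight pairs of ten; of the 276 pairs whose gap is called at B3LYP-D3(BJ)/def2-SVP, the order at B3LYP-D3(BJ)/def2-TZVP is the same in 217, the reverse in none and too close to call in 59; the count takes in this pair too. If a further pair of this class is in question, carry the gap over from B3LYP-D3(BJ)/def2-SVP to B3LYP-D3(BJ)/def2-TZVP unchanged and allow 1.0 kcal/mol, which covers eight cases of ten; against a gap's 0.6 kcal/mol, a barrier's own median move is 8.1 kcal/mol: twice as much or more; these numbers are on the change of level alone, not on how true either level is. For this pair the gap's move is 1.0 kcal/mol: within the 1.0 kcal/mol that covers eight cases of ten; and an order that cannot be called at B3LYP-D3(BJ)/def2-SVP is called at B3LYP-D3(BJ)/def2-TZVP: the lower barrier is the cyanomethyl member's.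

How often such an estimate holds was counted on some computed cases of the class; for further cases it may hold less often.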